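Let us begin with what the forecaster has in front of it: the structures, the bonds that change, the level, the medium and the question. What it lacks is every number of the calculation. We write the step on the board: `CN(C)C(=O)[C@@:4](C)([C:8](=[O:3])[O-:2])[N+:5](=O)[O-]>>CN(C)C(=O)[C:4](C)=[N+:5]([O-])[O-].[C:8](=[O:3])=[O:2]`. As drawn, from left to right, this step is a loss of carbon dioxide from a nitroacetate anion.

Let us read the left side. C4 carries four groups: a methyl group, the dimethylamide group, the nitro group through N5, and the carboxylate carbon C8. C8 holds O2 and O3, and the negative charge is drawn on O2. On the right side, C8 stands with O2 and O3 as carbon dioxide, and C4 is drawn double to N5, which bears two negatively charged oxygens. One bond is marked as breaking, C8-C4, and nothing is marked as forming.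

Now we follow the forecaster's reasoning. The forecaster reasoned that C8-C4 would break heterolytically and leave its electron pair on C4. It reasoned that the nitro group would take up that pair on its oxygens. The forecaster thought the dimethylamide carbonyl would serve as a second acceptor. It expected a barrier somewhat below that of a simple nitroacetate anion. The forecaster assumed that the distance between C8 and C4 would largely set the geometry of the transition state. It expected that distance to be stretched beyond its reactant value, with the carboxyl group already flattened. The forecaster pictured a central transition state, since charge transfer to the nitro group should be advanced while the fragments should still interact.

With that on the board, we turn to the calculation. Its saddle point carries a single imaginary frequency of 338i cm-1. The path runs in one stage.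

How far has C8 moved from C4? Our starting point is C8-C4 measuring 1.62 Å at the reactant end of the path. At the saddle point we find C8-C4 measuring 2.20 Å at the transition state. The forecast of 2.15 Å for C8-C4 is 0.05 Å shorter than the calculated value and counts as a hit.

Next we want to look inside the bonds and at the atoms, and for that we need our bookkeeping: the bond orders are of Wiberg's kind, in the IAO basis and the charges are IAO charges, at B3LYP-D3(BJ)/ma-def2-SVP (with p functions on hydrogen). What do the two carbons of the breaking bond carry? The carbon that stays in the anion shows -0.03 e on C4 at the reactant end of the path, then -0.11 e on C4 at the transition state. The departing carbon shows 0.53 e on C8 at the reactant end of the path, then 0.62 e on C8 at the transition state.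

Now we take the bonds one at a time. The breaking bond stands as C8-C4 with a bond order of 0.27, and C8-C4 has made 66% of its change in bond order. In the departing fragment we write down O2-C8 with a bond order of 1.76 and C8-O3 with a bond order of 1.77. On the side of the nitro group we add C4-N5 with a bond order of 1.19. As for where the saddle point stands along the path, the blind forecast that the transition state would be central does not hold: the saddle point is late.

That leaves the energies, which we have kept off the board until now. Energies are given in electronic energy with zero-point energy at ωB97M-V/def2-TZVP//B3LYP-D3(BJ)/ma-def2-SVP (with p functions on hydrogen) in a conductor-like polarizable continuum model of water and a barrier is counted from the reactant at its lowest located minimum, unless something else is named; the geometries were optimised in that medium too. For the step as a whole, the calculation has a reaction energy of 3.7 kcal/mol between the separate, relaxed molecules of the two sides, in electronic energy with zero-point energy at ωB97M-V/def2-TZVP//B3LYP-D3(BJ)/ma-def2-SVP (with p functions on hydrogen) in a conductor-like polarizable continuum model of water. How high is the climb to the saddle point? It comes out as a barrier of 10.7 kcal/mol above the reactant at its lowest located minimum, in electronic energy with zero-point energy at ωB97M-V/def2-TZVP//B3LYP-D3(BJ)/ma-def2-SVP (with p functions on hydrogen) in a conductor-like polarizable continuum model of water. The blind forecast of 22.0 kcal/mol for the barrier in electronic energy with zero-point energy above the reactant at its lowest located minimum at ωB97M-V/def2-TZVP//B3LYP-D3(BJ)/ma-def2-SVP (with p functions on hydrogen) in a conductor-like polarizable continuum model of water lies 11.3 kcal/mol over the calculated value.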